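Start with the drawing: `C[Si](C)(C)[C@H:4]1[C:8](=O)[CH:7]=[C:3]1c1ccco1>>C[Si](C)(C)/[CH:4]=[C:3](\c1ccco1)[CH:7]=[C:8]=O`.

The molecule on the left holds a four-membered ring of carbon atoms. C4 carries a trimethylsilyl group and one hydrogen, and it is a stereocentre. C8, bonded to C4, is the carbonyl carbon of the ring. C3, bonded to C4 on its other side, carries a furan ring, attached through the furan carbon next to the furan oxygen. C7 carries one hydrogen and sits between C8 and C3, and C3 and C7 share the double bond of the ring. So the silyl group stands on one end of the bond that has to go, the carbonyl carbon is the other end, and the furan ring stands one atom along from the silyl group.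

On the right the ring is gone, and an open chain runs from C4 through C3 and C7 to C8. C8-C4 breaks. C3-C4 rises to a double bond, C8-C7 rises to a double bond, and C7-C3 drops to a single bond. In the drawn product C8 carries two double bonds, one to oxygen and one to C7, while C4 keeps its silyl group and its hydrogen. Nothing on the furan ring changes in the drawing.

The step drawn here, read from left to right, is an electrocyclic ring opening of a cyclobutenone to a vinylketene.

The saddle point and the minima on both sides were optimised at B3LYP-D3(BJ)/def2-SVP; every other level is a single point on those geometries. How high is the saddle point? How much does that number differ from level to level? And what separates ring from open chain in energy?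

A note on conventions: what follows is electronic energy at B3LYP-D3(BJ)/def2-SVP in the gas phase wherever nothing else is named, with each barrier counted from the reactant at its lowest located minimum. The ring opening meets a barrier in electronic energy above the reactant at its lowest located minimum at B3LYP-D3(BJ)/def2-SVP in the gas phase that comes to 24.2 kcal/mol.

Now the single points, functional by functional, and within a functional basis set by basis set. The list opens with a barrier in electronic energy above the reactant at its lowest located minimum at B3LYP-D3(BJ)/def2-TZVP//B3LYP-D3(BJ)/def2-SVP in the gas phase that comes to 22.5 kcal/mol. A second functional enters with a barrier in electronic energy above the reactant at its lowest located minimum at M06-2X/def2-TZVP//B3LYP-D3(BJ)/def2-SVP in the gas phase that comes to 26.3 kcal/mol. The last functional comes with two basis sets. The opening meets a barrier in electronic energy above the reactant at its lowest located minimum at ωB97X-D/def2-SVP//B3LYP-D3(BJ)/def2-SVP in the gas phase that comes to 29.5 kcal/mol. The other entry for it is a barrier in electronic energy above the reactant at its lowest located minimum at ωB97X-D/def2-TZVP//B3LYP-D3(BJ)/def2-SVP in the gas phase that comes to 27.7 kcal/mol.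

Now the two ends of the step, ring against open chain, in the same order. The step starts from a 1.6 kcal/mol reaction energy in electronic energy between the separate, relaxed molecules of the two sides at B3LYP-D3(BJ)/def2-SVP in the gas phase. The single points then supply a -0.8 kcal/mol reaction energy in electronic energy between the separate, relaxed molecules of the two sides at B3LYP-D3(BJ)/def2-TZVP//B3LYP-D3(BJ)/def2-SVP in the gas phase, and next a 0.0 kcal/mol reaction energy in electronic energy between the separate, relaxed molecules of the two sides at M06-2X/def2-TZVP//B3LYP-D3(BJ)/def2-SVP in the gas phase. The last two entries are a 5.9 kcal/mol reaction energy in electronic energy between the separate, relaxed molecules of the two sides at ωB97X-D/def2-SVP//B3LYP-D3(BJ)/def2-SVP in the gas phase and a 3.5 kcal/mol reaction energy in electronic energy between the separate, relaxed molecules of the two sides at ωB97X-D/def2-TZVP//B3LYP-D3(BJ)/def2-SVP in the gas phase.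

Last, the differences at this one saddle point, each counted against the level where the geometry was found. For the ring opening, going from B3LYP-D3(BJ)/def2-SVP to B3LYP-D3(BJ)/def2-TZVP//B3LYP-D3(BJ)/def2-SVP, in electronic energy in the gas phase, lowers the barrier, counted from the reactant at its lowest located minimum, by 1.7 kcal/mol. Then, going from B3LYP-D3(BJ)/def2-SVP to M06-2X/def2-TZVP//B3LYP-D3(BJ)/def2-SVP, in electronic energy in the gas phase, raises the barrier, counted from the reactant at its lowest located minimum, by 2.1 kcal/mol. For the third functional, going from B3LYP-D3(BJ)/def2-SVP to ωB97X-D/def2-SVP//B3LYP-D3(BJ)/def2-SVP, in electronic energy in the gas phase, raises the barrier, counted from the reactant at its lowest located minimum, by 5.2 kcal/mol. And to close the set, going from B3LYP-D3(BJ)/def2-SVP to ωB97X-D/def2-TZVP//B3LYP-D3(BJ)/def2-SVP, in electronic energy in the gas phase, raises the barrier, counted from the reactant at its lowest located minimum, by 3.5 kcal/mol.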